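The bonds to be made and broken can be read from the labels of the reaction as drawn, `C/[N+:5]([CH2-:6])=[CH:4]/C#N.CC[C:1]#[CH:8]>>CC[C:1]1=[CH:8][C@H:4](C#N)[N:5](C)[CH2:6]1`. The step drawn here, read from left to right, is a 1,3-dipolar cycloaddition of an azomethine ylide to an alkyne. Two new bonds have to be made: C4-C8 and C6-C1. None of the connections drawn on the left is lost entirely, since each pair of atoms joined in the reactants stays joined in the product. The azomethine ylide `C/[N+:5]([CH2-:6])=[CH:4]/C#N` presents a chain of three reacting atoms: C4, N5 and C6. N5 carries the formal positive charge and a methyl group; it is joined to C4 by a double bond and to C6 by a single bond. C6 is a methylene end with the formal negative charge. C4, the other end of the chain, carries one hydrogen and a cyano group. The alkyne `CC[C:1]#[CH:8]` brings a triple bond between C1 and C8. C8 is the terminal carbon and carries one hydrogen, while C1 carries an ethyl group. The labels fix how the ends pair up. The carbon with the cyano group, C4, joins the alkyne carbon with the hydrogen, C8, and the methylene end, C6, joins the alkyne carbon with the ethyl group, C1. In the product `CC[C:1]1=[CH:8][C@H:4](C#N)[N:5](C)[CH2:6]1`, C8-C1 drops to a double bond, and C6-N5 is drawn as a single bond on both sides of the arrow. N5 now has three single bonds, to C4, to C6 and to its methyl group, and neither formal charge remains. The product holds a five-membered ring. Going round it, the sequence is C1, C8, C4, N5, C6 and back to C1. C4 is now a stereocentre, bearing hydrogen, the cyano group, N5 and C8, and it is drawn with one defined configuration. C8 keeps its hydrogen and C1 keeps its ethyl group. The cyano, methyl and ethyl groups all stand outside the ring as substituents. No atom is lost, and the product contains every atom of the two reactants. At B3LYP-D3(BJ)/def2-SVP in the gas phase: electronic energies, counted from the complex of the two partners; a bond's progress is the share made of its change in Wiberg bond order between the path's two ends. The barrier comes to 7.3 kcal/mol, the reaction energy to -67.7 kcal/mol. At the saddle point C4-C8 measures 2.50 Å (bond order 0.21) and C6-C1 measures 2.33 Å (bond order 0.26). The 123 steps of its class, computed alike, have a median of 21% for how far the two forming bonds have come at the saddle point, and eight of ten lie between 15% and 23%; here it is 23% on the mean: this step lies at the upper edge of that span, within a point of its end. Halved at the median of their reaction energies, -67.2 kcal/mol, these steps show a median of 19% at the saddle points of the more downhill half and of 22% in the other half: in this class the bonds have come less far at the saddle points of the more downhill steps; this step is of the more downhill half. From class to class: of the 87 classes computed alike, the third whose median reaction energies are the most downhill (-107.9 kcal/mol to -31.5 kcal/mol) has its classes' saddle points at a median of 27%, the middle third 39%, the third at the uphill end (-9.5 kcal/mol to +39.7 kcal/mol) 51%; this step's class, at -67.2 kcal/mol, is of the first third; for related steps textbooks know this direction, the more downhill the earlier the saddle point, as the Hammond postulate. A next step of this step's class has 6 points to allow for around the class's median: eight of ten or more of its steps keep within that; less far the more downhill that next step is.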